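`C[C:8](=[O:3])[C:5](C(F)F)=[C:6]=[O:7].CO[C:10]#[CH:9]>>CO[c:10]1[o:3][c:8](C)[c:5](C(F)F)[c:6](=[O:7])[cH:9]1`

`C[C:8](=[O:3])[C:5](c1cccnc1)=[C:6]=[O:7].CO[C:10]#[CH:9]>>CO[c:10]1[o:3][c:8](C)[c:5](-c2cccnc2)[c:6](=[O:7])[cH:9]1`

As drawn, from left to right, either reaction is a [4+2] cycloaddition of an alpha-oxoketene with an alkyne to a 4H-pyran-4-one.

The alkyne is the same molecule in the difluoromethyl member and the 3-pyridyl member: C9 carries a hydrogen and C10 a methoxy group. The other reactant has the same frame in each member. In this frame C6 is double-bonded to O7 and to C5, forming a ketene unit, and C5 is joined to C8, the carbonyl carbon of an acetyl group whose oxygen is O3. In each reaction two bonds form, O3-C10 and C6-C9, and no bond breaks as drawn. O3-C8 drops to a single bond, C5-C6 drops to a single bond, and C8-C5 gains double-bond character. C10-C9, a triple bond in the alkyne, is drawn as a double bond in the product. The one group that is changed stands on C5. In the difluoromethyl member it is a carbon bearing two fluorines and a hydrogen; in the 3-pyridyl member it is a pyridine ring whose nitrogen is separated from the attachment carbon by one ring carbon. C5 takes part in neither new bond and stands next to C6, an atom that does. Each product contains a six-membered ring with one ring oxygen. Its ring runs from O3 through C8, C5, C6, C9 and C10 back to O3, with O7 as a carbonyl oxygen on C6, the methoxy group on C10, the methyl group on C8 and the changed group on C5.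

All barriers here are electronic energies from one level, B3LYP-D3(BJ)/def2-SVP; both members' barriers are counted from the separated molecules; the geometries come from the gas phase for both media; which barrier is the lower is said only for gaps over 1.0 kcal/mol. The difluoromethyl member comes to a barrier of 2.8 kcal/mol in the gas phase, the 3-pyridyl member to one of 5.6 kcal/mol; the gap is 2.8 kcal/mol, and the lower barrier is the difluoromethyl member's. For the difluoromethyl member the barrier in a conductor-like polarizable continuum model of acetonitrile is 5.9 kcal/mol, for the 3-pyridyl member it is 8.0 kcal/mol; between the two lies a gap of 2.1 kcal/mol, the difluoromethyl member being the lower. With the change of medium the difluoromethyl member's barrier moves by +3.1 kcal/mol and the 3-pyridyl member's by +2.4 kcal/mol; the gap, the 3-pyridyl member's barrier less the difluoromethyl member's, goes from +2.8 kcal/mol to +2.1 kcal/mol: a move of 0.7 kcal/mol. With 299 pairs of 216 reactions of this class counted, a single barrier moves by a median of 2.6 kcal/mol, the gap of a pair by a median of 0.4 kcal/mol, signs left aside; eight of ten gaps keep within 0.7 kcal/mol; where the gap is called in the gas phase, in 196 pairs, the order holds in the conductor-like model of acetonitrile in 170, turns in 2 and is too close to call in 24; this pair is among those counted. For a further pair of this class, the gap in the gas phase stands for the gap in the conductor-like model of acetonitrile, give or take 0.7 kcal/mol in eight cases of ten; a barrier by itself moves by 2.6 kcal/mol in the median, at least twice as far as a gap (0.4 kcal/mol); how true the continuum model is lies outside these numbers. Here the gap moves by 0.7 kcal/mol and so lies within the 0.7 kcal/mol that eight of ten keep; the order of the two holds, with the difluoromethyl member the lower in the gas phase as in the conductor-like model of acetonitrile.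

How often such an estimate holds was counted on some computed cases of the class; for further cases it may hold less often.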